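The question: when the nitrone `[CH2:1]=[N+:3]([O-:4])CC` adds across the triple bond of the alkyne `[CH:2]#[C:9]c1c(F)c(F)c(F)c(F)c1F`, which bonds can form, and what barrier does each orientation have?

In the nitrone, N3 carries an ethyl group and a formal positive charge. It is double-bonded to C1, a methylene end with no other group on it, and single-bonded to O4, which carries a formal negative charge. In the alkyne, the triple bond joins C2, which bears one hydrogen, to C9, which bears a pentafluorophenyl ring. C1 and O4 are the two ends that must close onto C2 and C9, and they can do so in two ways.

In the substituted carbon at oxygen path, `CC[N+:3](=[CH2:1])[O-:4].Fc1c(F)c(F)c([C:9]#[CH:2])c(F)c1F>>CC[N:3]1[CH2:1][CH:2]=[C:9](c2c(F)c(F)c(F)c(F)c2F)[O:4]1`, C1-C2 forms and O4-C9 forms, giving `CCN1CC=C(c2c(F)c(F)c(F)c(F)c2F)O1`. In the substituted carbon at carbon path, `CC[N+:3](=[CH2:1])[O-:4].Fc1c(F)c(F)c([C:9]#[CH:2])c(F)c1F>>CC[N:3]1[CH2:1][C:9](c2c(F)c(F)c(F)c(F)c2F)=[CH:2][O:4]1`, C1-C9 forms and O4-C2 forms, giving `CC[N:3]1[CH2:1][C:9](c2c(F)c(F)c(F)c(F)c2F)=[CH:2][O:4]1`. On either path C1-N3 drops to a single bond and the triple bond C2-C9 drops to a double bond. Each product holds a ring of five atoms: N3, C1, the two alkyne carbons and O4.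

The forecaster reasoned that the pentafluorophenyl ring would draw density out of the triple bond and leave C2 as the more electrophilic carbon. The forecaster argued that the filled orbital of the nitrone and the empty orbital of the alkyne would then be the main interaction, and that this interaction would be best served by joining O4 to C2 and C1 to C9. The forecaster thought that oxygen at C9 could draw on conjugation with the ring, but it judged that this ring would be a poor donor. The forecaster expected that the substituted carbon at carbon path would have the lower barrier.

What follows is electronic energy at ωB97M-V/def2-TZVP on geometries from B3LYP-D3(BJ)/def2-SVP in the gas phase, with each barrier counted from the separated molecules, wherever nothing else is named. The blind forecast that the substituted carbon at carbon path would have the lower barrier does not hold: the barrier in electronic energy above the separated molecules at ωB97M-V/def2-TZVP//B3LYP-D3(BJ)/def2-SVP in the gas phase on the substituted carbon at carbon path, 11.2 kcal/mol, and that on the substituted carbon at oxygen path, 11.4 kcal/mol, are about the same.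

On the size of the gap, the barrier in electronic energy above the separated molecules at ωB97M-V/def2-TZVP//B3LYP-D3(BJ)/def2-SVP in the gas phase of the substituted carbon at oxygen path and that of the substituted carbon at carbon path lie 0.2 kcal/mol apart, which counts as about the same. The substituted carbon at carbon path and the substituted carbon at oxygen path lie too close to name a winner.

Each path passes through a transition state in which the reacting atoms form a ring of five atoms, and the two differ in which alkyne carbon meets O4. For what comes next, the charges are IAO charges and the bond orders are of Wiberg's kind, in the IAO basis, at B3LYP-D3(BJ)/def2-SVP. The two paths are about the same in the mean share of their change in bond order that the two forming bonds have made and the charge on C1, all at the transition state. As for the place of the saddle point along the path, the transition state is early in both paths.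

How evenly do the two forming bonds advance on each path? The synchronicity at the transition state of the substituted carbon at carbon path, 0.91, is larger than that at the transition state of the substituted carbon at oxygen path, 0.68. Looking at the substituted carbon at oxygen path alone, at the transition state of the substituted carbon at oxygen path, O4-C9 is less advanced than C1-C2.

The charges come next, beginning with the atom that both paths share in the same role. The charge on O4 at the transition state of the substituted carbon at oxygen path, -0.44 e, is more negative than that at the transition state of the substituted carbon at carbon path, -0.40 e. Turning to the alkyne carbons of the substituted carbon at oxygen path, the calculation has -0.21 e on C2 at the transition state of the substituted carbon at oxygen path and 0.00 e on C9. The same two carbons on the rival path carry -0.09 e on C2 at the transition state of the substituted carbon at carbon path and -0.12 e on C9.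

The two products are different molecules, and each has its own reaction energy. For this pair, the reaction energy in electronic energy between the separate, relaxed molecules of the two sides at ωB97M-V/def2-TZVP//B3LYP-D3(BJ)/def2-SVP in the gas phase on the substituted carbon at carbon path, -51.9 kcal/mol, is lower than that on the substituted carbon at oxygen path, -50.8 kcal/mol.

Finally, the barrier in electronic energy above the separated molecules at B3LYP-D3(BJ)/def2-SVP in the gas phase on the substituted carbon at carbon path, 5.8 kcal/mol, is higher than that on the substituted carbon at oxygen path, 4.5 kcal/mol.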